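How high is the barrier in `COC(=O)[c:2]1oc(=O)[cH:7][cH:5][cH:6]1.C[C:1]#[CH:3]>>COC(=O)[C@:2]12OC(=O)[C@H:7]([CH:5]=[CH:6]1)[C:1](C)=[CH:3]2`, and what does its transition state look like?

On seeing these structures, the forecaster reasoned that the pyrone ring should act as a diene through C2, C6, C5 and C7, with the two alkyne carbons C1 and C3 as its partner. Let us read what is drawn before going on with that reasoning.

As drawn, from left to right, this step is a Diels-Alder reaction of a 2-pyrone with an alkyne. Partner A is `COC(=O)[c:2]1[cH:6][cH:5][cH:7]c(=O)o1`, which bears C2, C5, C6 and C7, and partner B is `[CH:3]#[C:1]C`, which bears C1 and C3. C2 bears the ester group and is bonded to the ring oxygen. C7 is bonded to the lactone carbonyl carbon and carries a hydrogen. On the other molecule, C1 bears the methyl group and C3 is the terminal carbon with its hydrogen. Two bonds form in the same step, C7-C1 and C2-C3, and the product is a bicyclic lactone. In that product C5-C6 and C1-C3 are double bonds, while C7-C5 and C6-C2 are single bonds.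

With those bonds in view, the forecaster reasoned that two costs would set the barrier. The pyrone should give up part of the stabilization of its ring, and a triple bond with no activating group should be a poor partner. On the lengths, the forecaster argued that the terminal carbon C3 should be the more accessible end of the alkyne. It expected C2-C3 to be the shorter forming bond, and it thought that the methyl group on C1 would push that end away from C7. The forecaster concluded that neither distance should be close to its final value, and that the transition state should be central.

Now let us go through the calculation, one question at a time. Start with the shape of the path: the path runs in one stage. Then comes the saddle point itself.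

The optimised structure has C2-C3 measuring 2.15 Å at the transition state. The forecast of 2.22 Å for C2-C3 is 0.07 Å longer than the calculated value and counts as a hit. For the bond at the methyl-bearing carbon, the same structure has C7-C1 measuring 2.28 Å. The forecast of 2.42 Å for C7-C1 is 0.14 Å longer than the calculated value and counts as a hit. For comparison, the path ends with C2-C3 measuring 1.52 Å at the product end of the path and C7-C1 measuring 1.53 Å.

Next come the energies, and here barriers are counted from the separated molecules; unless something else is named they are given in electronic energy, in the gas phase, at PBE0-D3(BJ)/def2-SVP//B3LYP-D3(BJ)/def2-SVP. The step as a whole has a reaction energy in electronic energy between the separate, relaxed molecules of the two sides at PBE0-D3(BJ)/def2-SVP//B3LYP-D3(BJ)/def2-SVP in the gas phase that comes to -43.6 kcal/mol. A first figure for the climb is a 19.6 kcal/mol barrier in electronic energy above the separated molecules at B3LYP-D3(BJ)/def2-SVP in the gas phase. The second figure, the one to keep in mind, is a 16.7 kcal/mol barrier in electronic energy above the separated molecules at PBE0-D3(BJ)/def2-SVP//B3LYP-D3(BJ)/def2-SVP in the gas phase. The blind forecast of 27.0 kcal/mol for the barrier in electronic energy above the separated molecules at PBE0-D3(BJ)/def2-SVP//B3LYP-D3(BJ)/def2-SVP in the gas phase lies 10.3 kcal/mol over the calculated value.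

What goes into that climb? Bending each molecule into its saddle-point shape has a price. The electronic distortion energy of partner A at B3LYP-D3(BJ)/def2-SVP in the gas phase, 21.4 kcal/mol, is larger than that of partner B, 14.5 kcal/mol. Set against those costs is an electronic interaction energy of -16.4 kcal/mol between the two distorted partners at the transition state at B3LYP-D3(BJ)/def2-SVP in the gas phase.

Which pairing of frontier orbitals lies closer? The gap from the HOMO of partner B to the LUMO of partner A at B3LYP-D3(BJ)/def2-SVP, 4.7 eV, is smaller than the gap from the HOMO of partner A to the LUMO of partner B at B3LYP-D3(BJ)/def2-SVP, 8.2 eV. The two levels in that pairing are the HOMO of partner B at -7.3 eV at B3LYP-D3(BJ)/def2-SVP and the LUMO of partner A at -2.6 eV at B3LYP-D3(BJ)/def2-SVP.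

The last question is how far electrons and bonds have moved at the saddle point, and for this by bond order is meant the Wiberg bond order in the IAO basis, by charge the IAO charge, at B3LYP-D3(BJ)/def2-SVP. Partner A has taken up 0.05 e of charge at the transition state, and partner B has given up 0.05 e of charge at the transition state. Among the forming bonds, the bond order of C7-C1 at the transition state, 0.31, is smaller than that of C2-C3, 0.37. Around the ring, the calculation has a C5-C6 bond order of 1.47 at the transition state, a C7-C5 bond order of 1.39 and a C6-C2 bond order of 1.31. Between the alkyne carbons stands a C1-C3 bond order of 2.42. Counted over the whole path, C2-C3 has made 38% of its change in bond order, and C7-C1 has made 32% of its change in bond order. On average the two forming bonds stand at 35% of their change in bond order, with a synchronicity of 0.92 at the transition state. The blind forecast that the transition state would be central does not hold: this is an early transition state.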